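A: On the left of `C[C@H:2]1[CH2:4][C:6](c2ccncc2)=[N:8]1>>C/[CH:2]=[N:8]\[C:6](c1ccncc1)=[CH2:4]`, a methyl group sits on C2 and a pyridine ring on C6, while C4 is a methylene end.

B: And the ring itself?

A: Four atoms: C2, C4, C6 and N8, with the double bond between C6 and N8. C2 is the stereocentre and also bears a hydrogen.

B: What has to change on the way to the open chain?

A: C4-C2 breaks. C4-C6 rises to a double bond. N8-C2 rises to a double bond. C6-N8 drops to a single bond.

A: As drawn, from left to right, this step is a four-electron ring opening of a 1-azetine.

B: The methyl group stands on one end of the bond that breaks, and the pyridine ring stands on C6, one atom away from the other end. So the open questions are these: how far has C4-C2 stretched at the saddle point, how much double-bond character has appeared in the two new double bonds, and how much remains in the old one?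

A: Lengths come first. The optimised structures have C4-C2 at 1.56 Å at the reactant end of the path and C4-C2 at 2.16 Å at the transition state.

B: And the bond orders?

A: Bond orders are Wiberg bond orders in the IAO basis and charges are IAO charges, at B3LYP-D3(BJ)/def2-SVP. The calculation finds a C4-C2 bond order of 0.54 at the transition state. Beside it stand a C4-C6 bond order of 1.32, an N8-C2 bond order of 1.36 and a C6-N8 bond order of 1.49.

B: Where does that put the saddle point between the two ends of the path?

A: C4-C2 has covered 47% of the way to its product bond order, and the transition state is central.

B: Which end of the breaking bond takes up electrons on the way there?

A: The methylene end carries -0.30 e on C4 at the reactant end of the path and then -0.36 e on C4 at the transition state. The other end of that bond has 0.03 e on C2 at the reactant end of the path and then 0.08 e on C2 at the transition state.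

B: Does the path pause anywhere on its way across?

A: The path runs in one stage, and the saddle point has a single imaginary frequency of 655i cm-1.

B: How high is it, then?

A: Unless something else is named, an energy here is an enthalpy at ωB97M-V/def2-TZVP on geometries from B3LYP-D3(BJ)/def2-SVP in the gas phase, and a barrier is counted from the minimum at the reactant end of the path. The climb comes out as a 39.7 kcal/mol barrier in enthalpy above the minimum at the reactant end of the path at ωB97M-V/def2-TZVP//B3LYP-D3(BJ)/def2-SVP in the gas phase.

B: And where does the step end?

A: It ends with a reaction energy of 0.2 kcal/mol in enthalpy between the minima at the two ends of the path at ωB97M-V/def2-TZVP//B3LYP-D3(BJ)/def2-SVP in the gas phase.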